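`C[N+:2](C)([C@H:1](c1cc(F)cc(F)c1)[CH:5]=[CH2:6])[O-:8]>>C[N:2](C)[O:8][CH2:6]/[CH:5]=[CH:1]/c1cc(F)cc(F)c1`

`COC(OC)[C@H:1]([CH:5]=[CH2:6])[N+:2](C)(C)[O-:8]>>COC(OC)/[CH:1]=[CH:5]/[CH2:6][O:8][N:2](C)C`

The pair shown is made of two reactions of a single class: each time, from left to right as drawn, a [2,3]-Meisenheimer rearrangement of an allylic amine oxide.

The one change between the two reactions is the group on C1: the 3,5-difluorophenyl member has a 3,5-difluorophenyl ring there, attached through a ring carbon, and the dimethoxymethyl member has a dimethoxymethyl group, attached through the carbon that holds both methoxy oxygens. On the left-hand side of each reaction stands an amine oxide. N2 bears the positive charge, two methyl groups and O8, and O8 bears the negative charge. N2 is bonded to C1, and C1 holds the varied group, one hydrogen and a vinyl unit, with the double bond between C5 and C6. On the right-hand side both charges are gone. O8 is bonded to C6, now a methylene carbon, and C1 is an alkene carbon, with the double bond drawn E. C1 is a stereocentre on the left-hand side and is none on the right.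

Reading the bonds off the drawing, C6-O8 forms and C1-N2 breaks in both reactions. C6-C5 drops to a single bond and C5-C1 rises to a double bond. The varied group sits directly on C1, an atom whose bonds change, on both sides. On the left that is the carbon that holds the nitrogen; on the right it is the end of the three-carbon chain opposite C6. The ring's two fluorines and the two methoxy groups stand further off.

Lower means more negative or less positive, and a lower member is named only where the two differ by more than 1.0 kcal/mol; right-hand side less left-hand side, taken between the reactant and the product, each at its lowest located minimum: that is either member's reaction energy; neither the level nor the medium changes: each number is a reaction energy at B3LYP-D3(BJ)/def2-SVP in the gas phase; neither kind of energy has structures of its own: structures and harmonic frequencies are those of B3LYP-D3(BJ)/def2-SVP; the conditions behind a free energy are an ideal gas at 1 atm for each molecule, and 298.15 K.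

Taken in electronic energy, the reaction energy is -18.6 kcal/mol in the 3,5-difluorophenyl member's case and -14.2 kcal/mol in the dimethoxymethyl member's; the two differ by 4.4 kcal/mol, with the 3,5-difluorophenyl member the lower.

The 3,5-difluorophenyl member's reaction energy in free energy amounts to -20.4 kcal/mol, the dimethoxymethyl member's to -16.0 kcal/mol: a difference of 4.4 kcal/mol, and the 3,5-difluorophenyl member lies lower.

On paper, the dimethoxymethyl member's reaction forwards and the 3,5-difluorophenyl member's backwards add up to an exchange, whose energy is the dimethoxymethyl member's reaction energy less the 3,5-difluorophenyl member's.

From electronic energy to free energy, -1.8 kcal/mol is the shift of the 3,5-difluorophenyl member's reaction energy and -1.8 kcal/mol that of the dimethoxymethyl member's; the difference is +4.4 kcal/mol both times: unchanged to the tenth.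

In this class, where 128 pairs of 81 reactions are counted, a pair's difference changes by a median of 0.4 kcal/mol, against 1.8 kcal/mol for a reaction energy alone, both as sizes; in eight pairs out of ten the change is 0.8 kcal/mol or less; ranking is possible in electronic energy for 81 pairs: in free energy the ranking comes out the same in 70, opposite in none, too close to call in 11; the pairs counted for the class include this pair.

If a further pair from the class is to be judged, the difference in free energy can be put equal to the one in electronic energy, a rule that is off by 0.8 kcal/mol or less eight times out of ten; of the 81 ranked pairs the ranking survives in 70; single reaction energies are shifted at least twice as much, 1.8 kcal/mol against 0.4 kcal/mol in the median; the accuracy of the harmonic treatment is not what these counts test.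

The rule holds exactly here: the difference is the same to the tenth at both settings; the ranking is the same both times: the 3,5-difluorophenyl member lies lower in electronic energy and in free energy.

How often such an estimate holds was counted on some computed cases of the class; for further cases it may hold less often.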